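`c1coc([C:4](=[O:6])[SiH3:2])n1>>c1coc([C:4][O:6][SiH3:2])n1`

`N#Cc1cccc([C:4](=[O:6])[SiH3:2])c1>>N#Cc1cccc([C:4][O:6][SiH3:2])c1`

The two reactions drawn here belong to one class: read from left to right, each is a 1,2-shift of silicon from carbon to oxygen in an acylsilane.

What stays the same in both: the reacting core. C4 is a carbonyl carbon, double-bonded to O6 and single-bonded to Si2, and Si2 carries three hydrogens. The third bond of C4 goes to a ring carbon. The bond changes are also shared: Si2-C4 breaks, Si2-O6 forms, and C4-O6 drops to a single bond. Each product is a siloxycarbene: C4 as drawn has two bonds, one to O6 and one to its ring, and O6 links C4 to Si2.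

The one group changed is that ring group, and it sits directly on C4, an atom that loses a bond. In the oxazol-2-yl member it is an oxazole joined through the ring carbon between the ring oxygen and the ring nitrogen. That ring has five atoms: three carbons, one oxygen, one nitrogen. In the 3-cyanophenyl member it is a benzene ring with a cyano group at the meta position. That ring has six carbons. One ring carbon separates the carbon bearing the cyano group from the carbon bonded to C4. Both rings come through intact.

Every barrier below is an electronic energy in the gas phase; each structure is the one optimised at B3LYP-D3(BJ)/def2-SVP, whatever the level of its energy; both members' barriers are counted from the reactant at its lowest located minimum; at 1.0 kcal/mol or less a gap counts as too close to call.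

At B3LYP-D3(BJ)/def2-SVP the barrier is 39.4 kcal/mol for the oxazol-2-yl member and 35.8 kcal/mol for the 3-cyanophenyl member, a gap of 3.6 kcal/mol with the 3-cyanophenyl member as the lower.

The oxazol-2-yl member comes to a barrier of 33.5 kcal/mol at ωB97M-V/def2-TZVP, the 3-cyanophenyl member to one of 29.1 kcal/mol: the 3-cyanophenyl member has the lower barrier, by 4.4 kcal/mol.

Between B3LYP-D3(BJ)/def2-SVP and ωB97M-V/def2-TZVP the two barriers move by -5.9 kcal/mol (the oxazol-2-yl member) and -6.7 kcal/mol (the 3-cyanophenyl member); with its sign, as the 3-cyanophenyl member's barrier less the oxazol-2-yl member's, the gap reads -3.6 kcal/mol and then -4.4 kcal/mol: a move of 0.8 kcal/mol.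

Over 98 counted pairs, made of 80 reactions of this class, barriers move by 6.8 kcal/mol in the median, gaps by 0.5 kcal/mol, each taken without its sign; in eight of ten pairs the gap moves by 1.0 kcal/mol at most; counted over the 60 pairs whose gap is called at B3LYP-D3(BJ)/def2-SVP: the same order at ωB97M-V/def2-TZVP in 54, the other order in none, too close to call in 6; this pair is among those counted.

Should a further pair of this class come up, the gap at B3LYP-D3(BJ)/def2-SVP stands for the gap at ωB97M-V/def2-TZVP, give or take 1.0 kcal/mol in eight cases of ten; the barriers themselves move at least twice as far: 6.8 kcal/mol in the median against 0.5 kcal/mol; these numbers leave aside how near either level comes to the truth.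

The gap of this pair moves by 0.8 kcal/mol, which lies within the 1.0 kcal/mol that covers eight cases of ten; the order of the two holds, with the 3-cyanophenyl member the lower at B3LYP-D3(BJ)/def2-SVP as at ωB97M-V/def2-TZVP.

How often such an estimate holds was counted on some computed cases of the class; for further cases it may hold less often.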